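Both paths start from one molecule and break the same bond. The starting structure is `CO[C:9]1=[CH:1][C:7](=O)[C@@H:3]1[Si](C)(C)C`. It is a four-membered ring. Within that ring, C9 carries the methoxy group, C7 is the carbonyl carbon, and C3 carries the trimethylsilyl group and one hydrogen. C9 and C1 are joined by the ring double bond, and C1 carries the remaining ring hydrogen. C3 is the one stereocentre of the molecule.

What happens to that ring? The reaction as drawn is `CO[C:9]1=[CH:1][C:7](=O)[C@@H:3]1[Si](C)(C)C>>CO/[C:9]([CH:1]=[C:7]=O)=[CH:3]/[Si](C)(C)C`. One bond breaks: C7-C3. The ring opens there, and an open chain of C7, C1, C9 and C3 remains. Reading the product side, C7-C1 rises to a double bond, C9-C3 rises to a double bond, and C1-C9 drops to a single bond. C7 keeps its oxygen and ends as the middle carbon of a ketene, doubly bonded to that oxygen and to C1. The methoxy group stays on C9 and the trimethylsilyl group stays on C3, which is now an alkene carbon and a stereocentre no longer.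

Where, then, do the two paths part? The bonds that change are the same on both. The fork lies in the new alkene at C9-C3, and each path goes by the name of its alkene. The E-alkene path ends at `CO/[C:9]([CH:1]=[C:7]=O)=[CH:3]/[Si](C)(C)C`. The Z-alkene path ends at `CO/[C:9]([CH:1]=[C:7]=O)=[CH:3]\[Si](C)(C)C`. The two products have the same atoms joined in the same way, and they differ in the arrangement at the C9-C3 double bond alone.

How high does the transition state stand on each path? Each path passes through one saddle point between the ring and its open chain, and both start from the one ring drawn above. The setting, unless another is named: electronic energy, ωB97M-V/def2-TZVP//B3LYP-D3(BJ)/def2-SVP, the gas phase; a barrier is measured from the reactant at its lowest located minimum. Setting the two saddle points side by side in the calculation, from the Z-alkene path to the E-alkene path the barrier in electronic energy above the reactant at its lowest located minimum at ωB97M-V/def2-TZVP//B3LYP-D3(BJ)/def2-SVP in the gas phase goes down by 2.4 kcal/mol, from 26.1 kcal/mol to 23.7 kcal/mol. The E-alkene path is favoured over the Z-alkene path, of the paths computed.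

What of the two open chains themselves, each set against the ring they came from? For the optimised products, the reaction energy in electronic energy between the reactant and the product, each at its lowest located minimum at ωB97M-V/def2-TZVP//B3LYP-D3(BJ)/def2-SVP in the gas phase on the E-alkene path, 3.0 kcal/mol, is lower than that on the Z-alkene path, 6.7 kcal/mol.

Now the saddle points again, at the two atoms of the bond that breaks on both paths. What charge do C7 and C3 carry there? The charges are IAO charges and the bond orders are of Wiberg's kind, in the IAO basis, at B3LYP-D3(BJ)/def2-SVP. The two paths are about the same in the charge on C7 and the charge on C3, all at the transition state.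

Where does each saddle point stand on the way from ring to chain? On the way to the two alkenes, the E-alkene transition state is late, while the Z-alkene transition state is central.

One question remains on the heights: what do the two barriers come to at the level used for the geometries? The barrier in electronic energy above the reactant at its lowest located minimum at B3LYP-D3(BJ)/def2-SVP in the gas phase on the E-alkene path, 21.1 kcal/mol, is lower than that on the Z-alkene path, 22.9 kcal/mol.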